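In `Fc1ccccc1[C:3]#[N+:9][CH2-:7].CN(C)[C:5]#[N:1]>>CN(C)[C:5]1=[N:1][CH2:7][N:9]=[C:3]1c1ccccc1F` the bonds to be made are C3-C5 and C7-N1, and none is drawn as breaking. The step drawn here, read from left to right, is a 1,3-dipolar cycloaddition of a nitrile ylide to a cyano group. Partner A is `[CH2-:7][N+:9]#[C:3]c1ccccc1F`, which bears C3, C7 and N9, and partner B is `CN(C)[C:5]#[N:1]`, which bears N1 and C5. C5-N1 and C3-N9 are each drawn triple on the left and double on the right. C3 carries a phenyl ring with a fluorine on the neighbouring ring carbon, C5 carries the dimethylamino group, and C7 is a methylene end. The product is a five-membered ring. None of this tells us what a sceptic wants to know. Does one new bond run ahead of the other? Where on the path does the saddle point lie? What does the step cost, and where does it end?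

Begin with the geometry: how close have the reacting ends come? The optimised structure has C3-C5 at 2.42 Å and C7-N1 at 2.27 Å at the transition state, and it carries a single imaginary frequency of 316i cm-1. Distances alone do not say how far each bond has come, so bond orders are needed, and bond orders are Wiberg bond orders in the IAO basis and charges are IAO charges, at B3LYP-D3(BJ)/def2-SVP. Has either new bond got further than the other? The bond order of C3-C5 at the transition state, 0.22, and that of C7-N1, 0.23, are about the same, and at the transition state, C7-N1 and C3-C5 are about equally far along. Across the whole step, on average the two forming bonds stand at 22% of their change in bond order at the transition state, and this is an early transition state. As for the shape of the path, along the path the bonds change in one stage. What about two of the bonds already present? The saddle point has a bond order of 2.47 for C5-N1 at the transition state and a bond order of 1.54 for C7-N9.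

Which partner gives electrons at that point? In the calculation, partner A has given up 0.12 e of charge at the transition state, and partner B has taken up 0.12 e of charge at the transition state. And the frontier orbitals? The gap from the HOMO of partner A to the LUMO of partner B at B3LYP-D3(BJ)/def2-SVP, 6.5 eV, is larger than the gap from the HOMO of partner B to the LUMO of partner A at B3LYP-D3(BJ)/def2-SVP, 4.9 eV.

Now the cost, and here the convention has to be stated: energies are given in electronic energy at PBE0-D3(BJ)/def2-TZVP//B3LYP-D3(BJ)/def2-SVP in the gas phase and a barrier is counted from the separated molecules, unless something else is named. How high is the step? The climb comes out as a 6.4 kcal/mol barrier at PBE0-D3(BJ)/def2-TZVP//B3LYP-D3(BJ)/def2-SVP in the gas phase, in electronic energy, above the separated molecules. What does it take to bend each partner into shape? The electronic distortion energy of partner A at B3LYP-D3(BJ)/def2-SVP in the gas phase, 12.5 kcal/mol, is larger than that of partner B, 9.5 kcal/mol. The balance is this: the 12.5 kcal/mol of electronic energy to distort partner A, the 9.5 kcal/mol of electronic energy to distort partner B and the electronic interaction energy of -16.5 kcal/mol between them add up to the barrier of 5.5 kcal/mol in electronic energy above the separated molecules at B3LYP-D3(BJ)/def2-SVP in the gas phase. Where does the step end? The computed end point is a -73.8 kcal/mol reaction energy at PBE0-D3(BJ)/def2-TZVP//B3LYP-D3(BJ)/def2-SVP in the gas phase, in electronic energy, between the separate, relaxed molecules of the two sides.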